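`c1ccc([C:8]([CH:3]=[C:7]=[O:4])=[O:1])cc1.C=C[CH:2]=[O:9]>>C=C[C@@H:2]1[O:1][C:8](c2ccccc2)=[CH:3][C:7](=[O:4])[O:9]1`

`Cl[C:8]([CH:3]=[C:7]=[O:4])=[O:1].C=C[CH:2]=[O:9]>>C=C[C@@H:2]1[O:1][C:8](Cl)=[CH:3][C:7](=[O:4])[O:9]1`

The pair shown is made of two reactions of a single class: from left to right as drawn, a [4+2] cycloaddition of an alpha-oxoketene with a carbonyl compound to a 1,3-dioxin-4-one each time.

Notes to self. Same in both: the aldehyde partner on the left, with C2 as its carbonyl carbon, O9 as its carbonyl oxygen and a vinyl group on C2. Same too is the frame of the alpha-oxoketene, where C8 carries O1 as a carbonyl and C3 is doubly bonded to C7, which carries O4. Each left-hand side is two separate molecules. Each right-hand side is a single molecule holding a six-membered ring. The ring atoms in both members are C2, O1, C8, C3, C7 and O9, with O4 on C7 outside the ring.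

New on the right: two bonds form, O1-C2 and C7-O9, and these join the two molecules. No pair of bonded atoms comes apart. What is gone is three double bonds: O1-C8, C3-C7 and C2-O9 each drops to a single bond. C8-C3 rises to a double bond.

The one change is the group on C8: the phenyl member has a phenyl ring there, the chloro member a chlorine atom. On the left that group sits directly on an atom whose bonds change, the carbonyl carbon C8. On the right it is on the same atom, now a ring atom. C8 is bonded to O1, one end of the new O1-C2 bond, and reaches C7, one end of the new C7-O9 bond, through C3.

For both members the reaction energy is taken between the separate, relaxed molecules of the two sides, right-hand side less left-hand side; neither the level nor the medium changes: each number is a reaction energy at B3LYP-D3(BJ)/def2-SVP in the gas phase; lower means further towards the negative; at 1.0 kcal/mol or less apart, two reaction energies are too close to call; the four numbers rest on the structures optimised at B3LYP-D3(BJ)/def2-SVP, on which the harmonic frequencies are computed at the same level; the conditions behind a free energy are an ideal gas at 1 atm for each molecule, and 298.15 K; both reactions join two molecules into one; the entropy lost with the free motion of two molecules enters only the free energy, with a plus sign.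

The phenyl member's reaction energy in electronic energy amounts to -28.7 kcal/mol, the chloro member's to -16.4 kcal/mol; the phenyl member's reaction energy is the lower of the two, by 12.3 kcal/mol.

The phenyl member has a reaction energy of -9.6 kcal/mol in free energy, the chloro member one of 1.9 kcal/mol: a difference of 11.5 kcal/mol, and the phenyl member lies lower.

Run the chloro member's reaction forwards and the phenyl member's backwards, on paper: the energy of that exchange is the chloro member's reaction energy less the phenyl member's.

The shifts from electronic energy to free energy are +19.1 kcal/mol (the phenyl member) and +18.3 kcal/mol (the chloro member); the difference was +12.3 kcal/mol and becomes +11.5 kcal/mol: a change of 0.8 kcal/mol.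

Within the class (824 counted pairs from 468 reactions), one reaction energy shifts by 19.7 kcal/mol and a pair's difference by 0.4 kcal/mol (median sizes); in eight pairs out of ten the difference changes by 0.8 kcal/mol at most; 551 pairs can be ranked in electronic energy, and in free energy the ranking is unchanged in 498, reversed in 3 and lost, as too close, in 50; this pair is part of that count.

If the pair is a new one of this class, estimate the difference in free energy by the one in electronic energy; eight times out of ten the two lie within 0.8 kcal/mol; of the 551 ranked pairs the ranking survives in 498; for a single reaction energy the median shift is 19.7 kcal/mol, two times the difference's 0.4 kcal/mol or more; what is measured is the change of the kind of energy, not the error of the harmonic treatment.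

The rule, applied to this pair, misses by 0.8 kcal/mol, within the 0.8 kcal/mol allowed; the phenyl member stays the lower member, in electronic energy and in free energy.

How often such an estimate holds was counted on some computed cases of the class; for further cases it may hold less often.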